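Start with what sits on the reacting atoms, because that is all you have at this point. Take `C/[N+:4]([CH2-:1])=[CH:8]\[C:9](C)=O`. C1 is a bare methylene end on N4, and N4 also carries a methyl group. C8, on the other side of that nitrogen, carries an acetyl group through C9. Then take `c1cc([C:3]#[CH:5])co1`. Its triple bond joins C3, which bears a furyl ring, to C5, which bears a hydrogen.

What can these two partners do? Two new carbon-carbon bonds must form, and you have two ways of pairing the ends. In the path called substituted carbon at substituted carbon, C8 meets C3 and C1 meets C5: `C/[N+:4]([CH2-:1])=[CH:8]\[C:9](C)=O.c1cc([C:3]#[CH:5])co1>>C[N:4]1[CH2:1][CH:5]=[C:3](c2ccoc2)[C@@H:8]1[C:9](C)=O`. In the path called substituted carbon at unsubstituted carbon, C8 meets C5 and C1 meets C3: `C/[N+:4]([CH2-:1])=[CH:8]\[C:9](C)=O.c1cc([C:3]#[CH:5])co1>>C[N:4]1[CH2:1][C:3](c2ccoc2)=[CH:5][C@H:8]1[C:9](C)=O`. Both products as drawn hold a five-membered ring containing one nitrogen. The first path joins the acetyl-bearing carbon directly to the furyl-bearing carbon. The other path puts C5 between them.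

Which would you back from the drawings alone? The forecaster reasoned that the acetyl group should delocalize the negative charge at C8 and make that end the stabilized one. It thought that the terminal carbon C5 should be the natural partner for that end. Pairing C8 with C5 would also keep the acetyl group and the furyl ring apart. On the rival path those two groups would be pushed together at the forming C8-C3 bond. The forecaster expected that the substituted carbon at unsubstituted carbon path would have the lower barrier, and it guessed the size of the gap.

What follows is electronic energy at ωB97M-V/def2-TZVP on geometries from B3LYP-D3(BJ)/def2-SVP in the gas phase, with each barrier counted from the separated molecules, wherever nothing else is named. The blind forecast that the substituted carbon at unsubstituted carbon path would have the lower barrier does not hold: the barrier in electronic energy above the separated molecules at ωB97M-V/def2-TZVP//B3LYP-D3(BJ)/def2-SVP in the gas phase on the substituted carbon at unsubstituted carbon path, 5.6 kcal/mol, is higher than that on the substituted carbon at substituted carbon path, 3.6 kcal/mol. On the size of the gap, the blind forecast of 2.0 kcal/mol for the gap by which the substituted carbon at unsubstituted carbon path would lie below the other, both barriers taken in electronic energy above the separated molecules at ωB97M-V/def2-TZVP//B3LYP-D3(BJ)/def2-SVP in the gas phase, came out 4.0 kcal/mol too large.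

Where does that leave the fork? The substituted carbon at substituted carbon path is favoured over the substituted carbon at unsubstituted carbon path, of the paths computed. In the calculation, the barrier in electronic energy above the separated molecules at ωB97M-V/def2-TZVP//B3LYP-D3(BJ)/def2-SVP in the gas phase of the substituted carbon at unsubstituted carbon path lies 2.0 kcal/mol above that of the substituted carbon at substituted carbon path.

So what do the two transition states look like? In both, the acetyl carbonyl group is s-cis to the reacting N4-C8 double bond. The bond orders are of Wiberg's kind, in the IAO basis and the charges are IAO charges, at B3LYP-D3(BJ)/def2-SVP. How far along the path do they stand? The transition state is early in both paths. Now put the two side by side: the two paths are about the same in the mean share of their change in bond order that the two forming bonds have made, the charge on C8 and the charge on C1, all at the transition state.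

Where, then, do they part? Look at how evenly the two forming bonds move. The synchronicity at the transition state of the substituted carbon at unsubstituted carbon path, 0.98, is larger than that at the transition state of the substituted carbon at substituted carbon path, 0.67. At the transition state of the substituted carbon at unsubstituted carbon path, C1-C3 and C8-C5 are about equally far along.

Turn next to the two alkyne carbons. The substituted carbon at substituted carbon path shows a charge of -0.24 e on C5 at the transition state of the substituted carbon at substituted carbon path and a charge of -0.05 e on C3. The substituted carbon at unsubstituted carbon path shows a charge of -0.23 e on C5 at the transition state of the substituted carbon at unsubstituted carbon path and a charge of -0.08 e on C3.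

And the products? The reaction energy in electronic energy between the separate, relaxed molecules of the two sides at ωB97M-V/def2-TZVP//B3LYP-D3(BJ)/def2-SVP in the gas phase on the substituted carbon at substituted carbon path, -77.0 kcal/mol, and that on the substituted carbon at unsubstituted carbon path, -76.3 kcal/mol, are about the same. Last, you can look at a second pair of barriers: the barrier in electronic energy above the separated molecules at B3LYP-D3(BJ)/def2-SVP in the gas phase on the substituted carbon at substituted carbon path, -0.8 kcal/mol, is lower than that on the substituted carbon at unsubstituted carbon path, 3.1 kcal/mol.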